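Bonds to make in `CS(=O)(=O)[N:1]=[N+:4]=[N-:2].FC(F)[C:5]#[CH:8]>>CS(=O)(=O)[n:1]1[n:4][n:2][c:5](C(F)F)[cH:8]1`: N1-C8 and N2-C5. Nothing is drawn as breaking. N1 is the nitrogen that carries the methanesulfonyl group, N2 is the terminal nitrogen of the chain, and N4 stands between them. C8 is the alkyne end that bears hydrogen, and C5 is the end that carries the difluoromethyl group. C8-C5 is drawn as a triple bond on the left and as a ring bond on the right. N1-N4 and N4-N2 are each drawn as a double bond on the left and as a ring bond on the right. The product has a five-membered ring of three nitrogens and two carbons, with the methanesulfonyl group on one of the nitrogens. The step drawn here, read from left to right, is a 1,3-dipolar cycloaddition of an azide to an alkyne.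

The saddle point and the minima on both sides were optimised at B3LYP-D3(BJ)/def2-SVP, and every other level in these notes is a single point on those geometries. What do I want to pin down? How high is the barrier at the geometry's own level, what do the other levels give for this same saddle point, what does each give for the reaction energy, and how large is each shift? Unless something else is named, barriers are counted from the separated molecules and given in electronic energy, in the gas phase, at B3LYP-D3(BJ)/def2-SVP.

Start with the geometry's own level, where the calculation gives a barrier of 12.5 kcal/mol in electronic energy above the separated molecules at B3LYP-D3(BJ)/def2-SVP in the gas phase. Next is the other basis set on my list, and on those geometries it comes to a barrier of 11.5 kcal/mol in electronic energy above the separated molecules at B3LYP-D3(BJ)/6-31G(d)//B3LYP-D3(BJ)/def2-SVP in the gas phase. Keeping that basis set and taking the next name on the list, the same geometries have a barrier of 17.1 kcal/mol in electronic energy above the separated molecules at B3LYP/6-31G(d)//B3LYP-D3(BJ)/def2-SVP in the gas phase. The last name on the list, with a different functional name and a different basis set, has a barrier of 20.7 kcal/mol in electronic energy above the separated molecules at M06-2X/def2-TZVP//B3LYP-D3(BJ)/def2-SVP in the gas phase.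

Now the reaction energies, with the levels in the same order. The geometry's own level gives a -71.6 kcal/mol reaction energy in electronic energy between the separate, relaxed molecules of the two sides at B3LYP-D3(BJ)/def2-SVP in the gas phase. The next name on the list comes to a -71.8 kcal/mol reaction energy in electronic energy between the separate, relaxed molecules of the two sides at B3LYP-D3(BJ)/6-31G(d)//B3LYP-D3(BJ)/def2-SVP in the gas phase. After it stands a -66.3 kcal/mol reaction energy in electronic energy between the separate, relaxed molecules of the two sides at B3LYP/6-31G(d)//B3LYP-D3(BJ)/def2-SVP in the gas phase. The last name on the list has a -66.5 kcal/mol reaction energy in electronic energy between the separate, relaxed molecules of the two sides at M06-2X/def2-TZVP//B3LYP-D3(BJ)/def2-SVP in the gas phase.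

Left to note are the shifts of the barrier, again in the same order of levels. Set against B3LYP-D3(BJ)/def2-SVP, B3LYP/6-31G(d)//B3LYP-D3(BJ)/def2-SVP raises the barrier, counted from the separated molecules, by 4.6 kcal/mol; both barriers are in electronic energy in the gas phase. And for the last name on my list, set against B3LYP-D3(BJ)/def2-SVP, M06-2X/def2-TZVP//B3LYP-D3(BJ)/def2-SVP raises the barrier, counted from the separated molecules, by 8.2 kcal/mol; both barriers are in electronic energy in the gas phase.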